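The reaction as drawn is `c12ccccc2sc([c:1]1[O-:8])C(=O)N1C[C@@H](C)O[C@H](C1)C.C=C[CH2:5][Br:2]>>s1c(C(N2C[C@H](C)O[C@H](C)C2)=O)[c:1]([O:8][CH2:5]C=C)c2ccccc12.[Br-:2]`. O8 carries the negative charge and is bonded to C1, a carbon of a five-membered ring that holds sulfur and is fused to a benzene ring. The ring carbon next to C1 is bonded to the sulfur and bears the carbonyl of an amide, whose nitrogen lies in a six-membered ring with one oxygen and two methyl-bearing carbons. In the allyl bromide, C5 is a methylene carbon between Br2 and a vinyl group.

In the product O8-C5 is a new bond and C5-Br2 is lost, which leaves bromide as a separate ion. One bond forms and one breaks, both at C5. In kind, the step is a halide displacement at carbon by an aryloxide.

How high is the saddle point between these two sides, and does that height stay one number when the kind of energy or the zero of the count changes?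

As for the height, the zero is the separated molecules, with gas-phase electronic energy, unless noted. A neural network potential named OrbMol v2 gave both energies and geometries. In the calculation this step has a 3.9 kcal/mol barrier, in electronic energy, above the separated molecules. One starting conformer underlies the barrier.

What becomes of this number in free energy? The treatment of low modes after Grimme gives each vibration an entropy between that of a harmonic oscillator and that of a free rotor, the softer the vibration the closer to the rotor, while zero-point energy and enthalpy stay harmonic. With that treatment the step has a 17.0 kcal/mol barrier, in free energy (low modes after Grimme, 1 atm and 298 K), above the separate molecules. The barrier counted from the separated molecules grows by 13.1 kcal/mol as free energy replaces electronic energy.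

What does the other zero of the count, the two partners held together, do to these figures? For the bare electronic energy the computation yields a 15.5 kcal/mol barrier, in electronic energy, above the complex of the two partners. From the partners' complex the electronic barrier is 11.6 kcal/mol higher than from the separate molecules. In free energy the same zero carries a 15.8 kcal/mol barrier, in free energy, above the two partners' complex. The potential was trained to match ωB97M-V with def2-TZVPD.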